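`C[N:1]=[N+:8]=[N-:4].COC[C:5](C(=O)OC)=[CH2:3]`

Five atoms make up the ring in which the bonds change: N1, N8 and N4 of the azide, and C3 and C5 of the alkene. The azide is methyl azide, `C[N:1]=[N+:8]=[N-:4]`, a chain of three nitrogens. N1 carries the methyl group, N8 is the middle nitrogen with the formal positive charge, and N4 is the bare end with the formal negative charge.

The alkene is `COC[C:5](C(=O)OC)=[CH2:3]`. C3 is a plain methylene end with two hydrogens on it. C5, the other alkene carbon, carries two groups: a methyl ester, joined through its carbonyl carbon, and a methoxymethyl group, joined through its methylene carbon. Both substituents therefore stand on the same alkene carbon, right at one of the reacting atoms.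

Two new bonds close the ring. N1-C3 forms between the methyl-bearing nitrogen and the methylene end, and N4-C5 forms between the bare end of the azide and the substituted carbon. In the same step, C3-C5 drops to a single bond, and N1-N8 drops to a single bond as well.

The product is `COC[C@:5]1(C(=O)OC)[N:4]=[N:8][N:1](C)[CH2:3]1`, a five-membered ring that runs C5, N4, N8, N1, C3 and back to C5. It is drawn with a double bond between N4 and N8 and with no formal charges. The methyl group stays on N1, which now has three single bonds, to the methyl carbon, N8 and C3. C3 is a ring methylene between N1 and C5. C5 keeps the methyl ester and the methoxymethyl group, and its other two bonds go to N4 and C3. That gives C5 four different neighbours, so it is a stereocentre in the product as drawn. Neither substituent changes any of its own bonds in the drawing.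

This reaction's class has a card, which rests on 46 reactions of our own computing; each is, as drawn, a 1,3-dipolar cycloaddition of an azide to an alkene, and has a path that joins its two ends; all of them are computed here along the path that bonds the substituted carbon of the alkene to the terminal nitrogen of the azide, and pair an azide with a 1,1-disubstituted alkene. The level is ωB97M-V/def2-TZVP//B3LYP-D3(BJ)/def2-SVP in the gas phase, the energies are electronic, and a barrier counts from the separated molecules. The card's barriers have a median of 19.2 kcal/mol; eight of ten lie between 15.7 kcal/mol and 22.0 kcal/mol. The card's test on itself: each member is left out in turn and given the median of the others; the mean absolute error is 2.5 kcal/mol, and 33% of the estimates lie within two kcal/mol. Made without this reaction, the estimate is 19.2 kcal/mol. Computed for this reaction itself, the barrier is 15.6 kcal/mol. That lies at the lower edge of the span of the card's middle eight tenths. The estimate is 3.6 kcal/mol too high; this miss is larger than the card's mean error, 2.5 kcal/mol. At the saddle point, for N1-C3 eight of ten of the card's reactions have 2.02 Å to 2.18 Å, the card estimates 2.14 Å, and the calculation gives 2.04 Å; for N4-C5 eight of ten of the card's reactions have 2.14 Å to 2.28 Å, the card estimates 2.18 Å, and the calculation gives 2.31 Å. By how far its bonds have changed, this is an early transition state.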